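Notes to self, so I can retrace this later. The forecaster saw the structures, the bonds that change, the level and the medium, and it saw no number from the calculation.

The step as drawn is `CC(=O)/[CH:1]=[CH:2]/[CH:3]=[CH:5]/C.C[N:7]=[O:4]>>CC(=O)[C@H:1]1[CH:2]=[CH:3][C@@H:5](C)[O:4][N:7]1C`. The step drawn here, read from left to right, is a hetero-Diels-Alder reaction of a diene with a heterodienophile. Partner A is `C/[CH:5]=[CH:3]/[CH:2]=[CH:1]/C(C)=O`, which bears C1, C2, C3 and C5, and partner B is `C[N:7]=[O:4]`, which bears O4 and N7.

First, what the drawing alone gives. C1 bears the acetyl group, C5 bears a methyl group and N7 bears a methyl group. In the drawn product, C1, C2, C3, C5, O4 and N7 make up a six-membered ring. Two bonds form, C1-N7 and C5-O4. C1-C2, C3-C5 and N7-O4 each drop to a single bond, and C2-C3 rises to a double bond. The path at issue is the exo one, with the acetyl carbonyl group s-trans to the C1-C2 double bond.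

Now the forecaster's line of thought. The forecaster reasoned that the acetyl group on C1 should make the diene electron-poor. It reasoned that partner B should be electron-poor as well, so neither direction of polarization should be strong. The forecaster argued that a weak nitrogen-oxygen pi bond and two small partners should still make partner B very reactive. From these arguments it reasoned its way to a single figure for the barrier.

The forecaster expected the two new bonds to form unequally. The forecaster mistakenly thought C5 the more electron-rich end of the diene, with C1 deactivated by the neighbouring carbonyl, when in fact that carbonyl makes C5 the electron-poor end. The forecaster also mistook the oxygen end of partner B for the more electrophilic acceptor, which in a nitroso compound is the nitrogen. On those premises, C5-O4 should be the more advanced bond and the shorter one, while C1-N7 should trail it and stay longer. The forecaster assumed that carbon-oxygen bonds would form at shorter distances than carbon-nitrogen ones anyway. The step should also be quite exothermic, since two pi bonds, one of them weak, would give way to two sigma bonds. For that reason the transition state should come early, with both bonds still long and the diene only slightly distorted toward the ring.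

Now the calculation. How high is the climb? Unless something else is named, an energy here is an electronic energy at ωB97M-V/def2-TZVP on geometries from B3LYP-D3(BJ)/def2-SVP in the gas phase, and a barrier is counted from the separated molecules. Keeping the structures of the saddle point and of the minima on both sides as B3LYP-D3(BJ)/def2-SVP gave them, the barrier in electronic energy above the separated molecules in the gas phase is 10.3 kcal/mol at B3LYP-D3(BJ)/def2-SVP, 10.1 kcal/mol at B3LYP-D3(BJ)/6-31G(d), 16.9 kcal/mol at M06-2X/6-311+G(d,p), 19.6 kcal/mol at ωB97X-D/def2-TZVP and 18.8 kcal/mol at ωB97M-V/def2-TZVP. The blind forecast of 15.0 kcal/mol for the barrier in electronic energy above the separated molecules at ωB97M-V/def2-TZVP//B3LYP-D3(BJ)/def2-SVP in the gas phase came out 3.8 kcal/mol too low.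

Across the whole step, the energy balance is a reaction energy in electronic energy between the separate, relaxed molecules of the two sides at ωB97M-V/def2-TZVP//B3LYP-D3(BJ)/def2-SVP in the gas phase that comes to -31.2 kcal/mol.

Split by partner, the 27.7 kcal/mol of electronic energy to distort partner A, the 4.6 kcal/mol of electronic energy to distort partner B and the electronic interaction energy of -22.0 kcal/mol between them add up to the barrier of 10.3 kcal/mol in electronic energy above the separated molecules at B3LYP-D3(BJ)/def2-SVP in the gas phase.

Next, the orbitals of each molecule. Partner A has the HOMO of partner A at -6.6 eV at B3LYP-D3(BJ)/def2-SVP and the LUMO of partner A at -2.1 eV at B3LYP-D3(BJ)/def2-SVP. Partner B has the HOMO of partner B at -6.2 eV at B3LYP-D3(BJ)/def2-SVP and the LUMO of partner B at -2.3 eV at B3LYP-D3(BJ)/def2-SVP. Pairing them across the two molecules, the gap from the HOMO of partner A to the LUMO of partner B at B3LYP-D3(BJ)/def2-SVP, 4.2 eV, and the gap from the HOMO of partner B to the LUMO of partner A at B3LYP-D3(BJ)/def2-SVP, 4.1 eV, are about the same. Bond orders are Wiberg bond orders in the IAO basis and charges are IAO charges, at B3LYP-D3(BJ)/def2-SVP. As for charge, partner A has given up 0.18 e of charge at the transition state, and partner B has taken up 0.18 e of charge at the transition state.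

On to the saddle point itself, which carries a single imaginary frequency of 349i cm-1, and the path has a single stage.

On the nitrogen side, the optimised structure has C1-N7 at 2.03 Å at the transition state. The forecast of 2.20 Å for C1-N7 came out 0.17 Å too long.

On the oxygen side, it has C5-O4 at 2.00 Å. The forecast of 2.05 Å for C5-O4 came out 0.05 Å too long, which counts as a hit.

For scale, the closed ring has C1-N7 at 1.46 Å at the product end of the path and C5-O4 at 1.44 Å.

Lengths alone leave open how much bonding is there. The two new bonds carry a bond order of 0.44 for C1-N7 at the transition state and a bond order of 0.40 for C5-O4. Along the carbon chain, the saddle point has a bond order of 1.49 for C2-C3, a bond order of 1.34 for C1-C2 and a bond order of 1.35 for C3-C5. The bond inside partner B has a bond order of 1.43 for N7-O4.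

What about the motion across the saddle point? Of the stretching of the two forming bonds in the imaginary mode, C1-N7 makes up 52%, and of the stretching of the two forming bonds in the imaginary mode, C5-O4 makes up 48%.

Last question: where on the path does the saddle point stand? C1-N7 stands at 44% of its change in bond order at the transition state, and C5-O4 stands at 42% of its change in bond order. The two forming bonds have made 43% of their change in bond order on average. The blind forecast that the transition state would be early does not hold: the saddle point is central.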